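What did the forecaster have in front of it? Two drawn structures, the list of changing bonds, the method and the medium. No length, no energy, no charge from the calculation. I start from the same place.

The reactant is `[H]/N=C\[N:9]([C-:1]=[NH2+])/[C:8](C)=N\[H]`. The product is `[H]\N=C/[N:9]=[C:1](N)/[C:8](C)=N\[H]`. I read the atoms. C1 is drawn with a negative formal charge, next to a nitrogen drawn with a positive one. C1 is bonded to N9. N9 also carries C8. C8 bears a methyl group and an imino nitrogen. In the product C8 has left N9 and sits on C1. So C1-C8 forms. C8-N9 breaks. C1-N9 rises to a double bond, and the double bond from C1 to its other nitrogen drops to a single bond. The three reacting atoms make a ring of three atoms at the saddle point. This is a shift of a carbon group from nitrogen to the neighbouring carbon.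

Now the forecast. The forecaster pictured C8 swinging toward C1 while its link to N9 stretches. The forecaster reasoned that C1 draws support from both flanking nitrogens, and it reasoned that giving this up should cost energy. The forecaster argued that the migrating group should move well, since its own imino double bond could take up electron density from C1 during the shift. It thought the product would lie below the reactant. The forecaster weighed the two effects against each other and expected the unsaturated group to bring the barrier down from what an alkyl shift would need. For the geometry the forecaster expected a new bond still long and an old bond only partly stretched. The forecaster judged that the transition state would be central.

I turn to the geometry. The new bond comes up as C1-C8 measuring 1.67 Å at the transition state, and it ends as C1-C8 measuring 1.51 Å at the product end of the path. The blind forecast of 2.05 Å for C1-C8 at the transition state is 0.38 Å longer than the calculated value.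

Next the bond that goes. It starts as C8-N9 measuring 1.43 Å at the reactant end of the path, and the saddle point has C8-N9 measuring 1.64 Å at the transition state. On this length, the forecast of 1.70 Å for C8-N9 is 0.06 Å longer than the calculated value and counts as a hit.

How high is the climb? A convention is needed here: the level is M06-2X/def2-TZVP//B3LYP-D3(BJ)/def2-SVP in the gas phase and the energies are given in electronic energy, unless something else is named; a barrier is counted from the minimum at the reactant end of the path. The calculation finds a barrier of 35.3 kcal/mol in electronic energy above the minimum at the reactant end of the path at M06-2X/def2-TZVP//B3LYP-D3(BJ)/def2-SVP in the gas phase. As for the height, the blind forecast of 28.0 kcal/mol for the barrier in electronic energy above the minimum at the reactant end of the path at M06-2X/def2-TZVP//B3LYP-D3(BJ)/def2-SVP in the gas phase lies 7.3 kcal/mol under the calculated value. The far side of the path closes with a reaction energy in electronic energy between the minima at the two ends of the path at M06-2X/def2-TZVP//B3LYP-D3(BJ)/def2-SVP in the gas phase that comes to -25.7 kcal/mol.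

Where on the way does the saddle point stand? I need bond orders, and the charges are IAO charges and the bond orders are of Wiberg's kind, in the IAO basis, at B3LYP-D3(BJ)/def2-SVP. The optimised saddle point shows C1-C8 with a bond order of 0.63 at the transition state and C8-N9 with a bond order of 0.61. Beside them stands C1-N9 with a bond order of 1.32. Counted as progress, C1-C8 has covered 64% of the way to its product bond order, and C8-N9 has covered 42% of the way to its product bond order. On average the two forming and breaking bonds stand at 53% of their change in bond order. The blind forecast that the transition state would be central holds: this is a central transition state.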